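Question: which bonds change in `CC[S:2]([CH2:1][CH3:7])=[N:5]C(=O)c1cccc(C#N)c1>>[CH2:7]=[CH2:1].CC[S:2][NH:5]C(=O)c1cccc(C#N)c1`, and how does this step stand within its class? H7-N5 has to be made, H7-C7 and C1-S2 have to be broken, and C7-C1 rises to a double bond. As drawn, from left to right, this step is a syn elimination of a sulfilimine over five centres, the nitrogen taking the beta hydrogen, giving an alkene and a sulfenamide.

The reactant is a neutral molecule built around S2, which is drawn with three neighbours: C1, the methylene carbon of a second ethyl group, and N5, joined to S2 by a double bond. C1 is the methylene end of the reacting ethyl group and carries two hydrogens. C7 is the methyl end of that group, with H7 among its three hydrogens. The chain C7, C1, S2, N5 runs through the reacting atoms, with H7 on C7 at one end and N5 at the other. N5 carries no hydrogen in the reactant; its neighbours are S2 and a carbonyl carbon. That carbonyl carbon is bonded to a benzene ring, and the ring carries a cyano group at the meta position.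

The product side has two separate molecules. One is ethene, with C7 and C1 as its carbons and two hydrogens on each. The other is the sulfenamide, in which S2 has two neighbours, the methylene carbon of the remaining ethyl group and N5, and the sulfur-nitrogen bond is drawn single. N5 there has three neighbours: S2, the former H7 and the carbonyl carbon.

The comparison is of electronic energies in the gas phase; a reaction energy is the difference between the separate, relaxed molecules of the two sides; the geometries come from B3LYP-D3(BJ)/def2-SVP and stay the same at both levels. For this step the calculation gives a reaction energy of -1.5 kcal/mol at B3LYP/def2-SVP and of 4.3 kcal/mol at B3LYP-D3(BJ)/def2-SVP; that is a shift of +5.8 kcal/mol; the reaction energy's sign turns between the two levels. Among the 95 steps counted for this class, the shift has a median of +6.2 kcal/mol, eight of ten from +5.5 kcal/mol to +9.0 kcal/mol; this step, one of those counted, lies inside that span. For a further step in this class, add 6.2 kcal/mol to the value at B3LYP/def2-SVP, and the result estimates that step's reaction energy at B3LYP-D3(BJ)/def2-SVP, give or take 2.8 kcal/mol (how far that span reaches from its median); the margin tells how well the one level can stand in for the other in this class, not how accurate either is. This step by the rule: -1.5 kcal/mol plus 6.2 kcal/mol comes to 4.7 kcal/mol; the calculation at B3LYP-D3(BJ)/def2-SVP has 4.3 kcal/mol; the two values lie 0.4 kcal/mol apart, inside the margin; without the median shift the two values lie 5.8 kcal/mol apart.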